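Which bonds are made and broken when `C/[N:4]=[C:7](\C)[CH-:2][N+:6]#[C:8]C(F)F>>C[n:4]1[c:7](C)[cH:2][n:6][c:8]1C(F)F` runs from left to right as drawn, and what is the molecule on each side?

As drawn, from left to right, this step is a ring closure of a C-imidoyl nitrile ylide to an imidazole.

The one bond to be made is C8-N4, and no bond has to be broken outright: each connection of the left-hand structure is still present on the right. The reactant is an open chain of five heavy atoms, running N4, C7, C2, N6, C8. In it, N4 and C7 share a double bond and N6 and C8 share a triple bond. Between these two multiple bonds, C2 carries one hydrogen and the formal negative charge, and N6 next to it carries the formal positive charge. The new bond joins the two ends of this chain: the nitrogen N4, with its methyl group, and the carbon C8, with its difluoromethyl group. C7 holds a further methyl group. The product is a neutral molecule with one five-membered ring containing two nitrogen atoms. In the drawing of that ring with alternating bonds, C7-N4 drops to a single bond and C2-C7 rises to a double bond. C8-N6, triple on the left, is a double bond on the right. Both formal charges are gone from the product.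

The level is B3LYP-D3(BJ)/def2-SVP in the gas phase, for geometries and harmonic frequencies too; throughout this class one molecule becomes another; the two reaction energies told here are taken between the reactant and the product, each at its lowest located minimum, as the product side's energy less the reactant side's. A correction of +3.2 kcal/mol leads from this step's reaction energy of -66.5 kcal/mol in electronic energy to -63.3 kcal/mol with zero-point energy. With the count of molecules unchanged no vibration is won from free motion or lost to it; each vibration holds zero-point energy even at absolute zero, and the correction comes from how stiff the vibrations are on either side. Taking every class together, over 14,077 computed steps in which one molecule becomes another, none larger than 26 non-hydrogen atoms, the median correction is 0.0 kcal/mol, four in five from -0.9 kcal/mol to +1.8 kcal/mol; a step of an unknown class can go by its electronic reaction energy alone, give or take 1.8 kcal/mol. Among 43 counted steps of this class the median correction is +3.0 kcal/mol; +2.7 kcal/mol to +3.3 kcal/mol holds four in five; this step lies inside that range. The reaction energy with zero-point energy of a further step of this class is estimated by its electronic reaction energy plus 3.0 kcal/mol, the margin being 0.3 kcal/mol (how far that range reaches from its median); what the margin covers is the correction's spread, not the error of a reaction energy. This step by the coarser rule: -66.5 kcal/mol unchanged, against -63.3 kcal/mol from the calculation, a gap of 3.2 kcal/mol, outside that rule's margin of 1.8 kcal/mol. With the class's median instead, -66.5 kcal/mol plus 3.0 kcal/mol makes -63.5 kcal/mol, 0.2 kcal/mol away from the computed -63.3 kcal/mol, inside the class's margin of 0.3 kcal/mol; of the two the class's rule lands nearer.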